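Student: How high is the barrier for opening this dimethyl triazole ring, and what does the transition state look like?

Let us begin with what the forecaster could see and what was hidden from it. It had the two drawn structures, the list of bonds that change, the level and the medium. It had no energy, no length and no bond order from the calculation.

The reactant is `C[c:5]1[n:2][n:7][nH:8][c:9]1C`, a five-membered ring with three adjoining nitrogen atoms and a methyl group on each of the two ring carbons. The product is `[H]/[N:8]=[C:9](\C)[C:5](C)=[N+:2]=[N-:7]`, an open chain. One bond breaks, N8-N7, and no new bond forms. In the chain, N8 bears the hydrogen and is doubly bonded to C9. N7 is the terminal nitrogen of a diazo group, which is attached to C5 through N2.

Now the reasoning from the structures alone. The forecaster reasoned that the cost would come from giving up the stabilisation of the cyclic pi system and from stretching a ring bond between two nitrogen atoms. It thought the two methyl groups would change the character of the step only slightly, so the barrier should stay in the range of an unassisted ring cleavage. The forecaster expected the open chain to lie above the ring in energy. The forecaster inferred that the transition state should therefore resemble the product. The breaking bond was accordingly expected to be stretched well beyond its ring value at the saddle point.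

Then comes the calculation, beginning with the geometry. The optimised ring has N8-N7 at 1.34 Å at the reactant end of the path. The saddle point, which carries a single imaginary frequency of 248i cm-1, shows N8-N7 at 2.22 Å at the transition state. On that distance, the forecast of 1.95 Å for N8-N7 is 0.27 Å shorter than the calculated value.

The next question is how far the electrons have moved, and one definition is needed here: by bond order is meant the Wiberg bond order in the IAO basis, by charge the IAO charge, at B3LYP-D3(BJ)/def2-SVP. What is left between the two nitrogen atoms is an N8-N7 bond order of 0.33 at the transition state, and N8-N7 stands at 78% of its change in bond order. Around the skeleton the calculation finds an N8-C9 bond order of 1.72, a C9-C5 bond order of 1.15 and an N7-N2 bond order of 2.18. The imine nitrogen goes from a charge of -0.12 e on N8 at the reactant end of the path to a charge of -0.43 e on N8 at the transition state. As for the course of the path, the path has a single stage. The blind forecast that the transition state would be late holds: the transition state is late.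

Now the energies, with their convention stated once: the level is ωB97M-V/def2-TZVP//B3LYP-D3(BJ)/def2-SVP in the gas phase and the energies are given in electronic energy, unless something else is named; a barrier is counted from the minimum at the reactant end of the path. Between ring and chain the calculation gives a 25.9 kcal/mol reaction energy in electronic energy between the minima at the two ends of the path at ωB97M-V/def2-TZVP//B3LYP-D3(BJ)/def2-SVP in the gas phase. The opening itself has a barrier in electronic energy above the minimum at the reactant end of the path at ωB97M-V/def2-TZVP//B3LYP-D3(BJ)/def2-SVP in the gas phase that comes to 35.0 kcal/mol. For your question about the height, the blind forecast of 33.0 kcal/mol for the barrier in electronic energy above the minimum at the reactant end of the path at ωB97M-V/def2-TZVP//B3LYP-D3(BJ)/def2-SVP in the gas phase lies 2.0 kcal/mol under the calculated value and counts as a hit.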